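`C[C:3]1=[CH:8][CH:1]=[CH:2]C1.C[CH:9]=[O:5]`

Look at C3 of the diene, the one position that changes in today's case. Six groups are tried on it: methyl, cyano, ethyl, methoxycarbonyl, methoxy and chloro. The rest of the diene stays as it is in all six: C8, C1 and C2 each carry one hydrogen, and the remaining ring carbon is a methylene. The partner is the same every time, the aldehyde `CC=O`.

Write out the step for the methyl member, with labels on the reacting atoms: `C[C:3]1=[CH:8][CH:1]=[CH:2]C1.C[CH:9]=[O:5]>>C[C@@:3]12C[C@@H:2]([CH:1]=[CH:8]1)[O:5][C@H:9]2C`. What happens to those atoms? Two bonds form, C3-C9 and C2-O5: the aldehyde carbon joins C3, and the aldehyde oxygen joins C2. In the same step C3-C8 and C1-C2 drop to single bonds, C8-C1 rises to a double bond, and C9-O5 drops to a single bond. Follow the atoms around and you pass C3, C8, C1, C2, O5 and C9: at the transition state of every member these reacting atoms form a ring of six atoms. In the drawn product, `C[C@@H:9]1[O:5][C@@H:2]2[CH:1]=[CH:8][C@@:3]1(C)C2`, the methylene carbon of the diene bridges C3 and C2.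

Where does the varied group sit relative to all this? Directly on C3, a carbon that takes up a new bond. It stays there: in the product C3 carries the group, C9, C8 and the methylene carbon.

How do you sort six groups by eye? Ask which atom is bound to C3. You get three pairs. Methyl, in `C[C:3]1=[CH:8][CH:1]=[CH:2]C1`, and ethyl, in `CC[C:3]1=[CH:8][CH:1]=[CH:2]C1`, reach C3 through a saturated carbon, and the ethyl group is simply the methyl group with one extra methylene carbon. Cyano, in `N#C[C:3]1=[CH:8][CH:1]=[CH:2]C1`, and methoxycarbonyl, in `COC(=O)[C:3]1=[CH:8][CH:1]=[CH:2]C1`, reach it through a carbon with a multiple bond to a heteroatom: a triple bond to nitrogen in one, a double bond to oxygen in the other. Methoxy, in `CO[C:3]1=[CH:8][CH:1]=[CH:2]C1`, and chloro, in `Cl[C:3]1=[CH:8][CH:1]=[CH:2]C1`, put a heteroatom on C3 itself, oxygen in one and chlorine in the other.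

That leaves you with three open questions. How high is the barrier for each group? Which other quantity changes from member to member along with it? And how evenly do the two new bonds arrive?

A word on the convention for the barriers: energies are given in electronic energy at ωB97M-V/def2-TZVP//B3LYP-D3(BJ)/def2-SVP in the gas phase, unless something else is named, and a barrier is counted from the separated molecules. Now put methyl beside cyano, one from each of the first two pairs: the barrier in electronic energy above the separated molecules at ωB97M-V/def2-TZVP//B3LYP-D3(BJ)/def2-SVP in the gas phase for the methyl member, 21.3 kcal/mol, and that for the cyano member, 21.5 kcal/mol, are about the same. Then take ethyl and methoxycarbonyl, again one from each: the barrier in electronic energy above the separated molecules at ωB97M-V/def2-TZVP//B3LYP-D3(BJ)/def2-SVP in the gas phase for the ethyl member, 21.3 kcal/mol, and that for the methoxycarbonyl member, 20.4 kcal/mol, are about the same. The heteroatom pair stands on its own, and there the barrier in electronic energy above the separated molecules at ωB97M-V/def2-TZVP//B3LYP-D3(BJ)/def2-SVP in the gas phase for the methoxy member, 24.4 kcal/mol, is higher than that for the chloro member, 20.5 kcal/mol. Over all six members the calculation has a range of 4.0 kcal/mol between the lowest and the highest value of the barrier in electronic energy above the separated molecules at ωB97M-V/def2-TZVP//B3LYP-D3(BJ)/def2-SVP in the gas phase in the series.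

What should you try next beside those barriers? Take one quantity at a time, and begin with the energy of the whole reaction. In rising order of the reaction energy in electronic energy between the separate, relaxed molecules of the two sides at ωB97M-V/def2-TZVP//B3LYP-D3(BJ)/def2-SVP in the gas phase: the chloro member, -12.3 kcal/mol; the ethyl member, -10.9 kcal/mol, and the methyl member, -10.9 kcal/mol, about the same; the cyano member, -8.5 kcal/mol, and the methoxycarbonyl member, -8.3 kcal/mol, and the methoxy member, -7.8 kcal/mol, about the same. Lay these values beside the barriers, and across the series the barrier in electronic energy above the separated molecules at ωB97M-V/def2-TZVP//B3LYP-D3(BJ)/def2-SVP in the gas phase shows no usable straight-line relation with the reaction energy in electronic energy between the separate, relaxed molecules of the two sides at ωB97M-V/def2-TZVP//B3LYP-D3(BJ)/def2-SVP in the gas phase.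

What about the geometry of the saddle point? You have two forming bonds to measure in each member. Start with the carbon-carbon bond: in rising order of the length of C3-C9 at the transition state: the methoxy member, 1.96 Å; the chloro member, 2.00 Å, and the ethyl member, 2.00 Å, and the methyl member, 2.00 Å, about the same; the methoxycarbonyl member, 2.06 Å, and the cyano member, 2.08 Å, about the same. Now the carbon-oxygen bond: in rising order of the length of C2-O5 at the transition state: the cyano member, 1.90 Å, and the methoxycarbonyl member, 1.91 Å, about the same; the methoxy member, 2.00 Å, and the ethyl member, 2.01 Å, and the methyl member, 2.01 Å, and the chloro member, 2.02 Å, about the same.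

How evenly do the two bonds change, then? For that you need bond orders, and the bond orders are of Wiberg's kind, in the IAO basis, at B3LYP-D3(BJ)/def2-SVP. The measure to read is the synchronicity. In rising order of the synchronicity at the transition state: the chloro member, 0.88, and the ethyl member, 0.88, and the methyl member, 0.88, and the methoxy member, 0.89, about the same; the methoxycarbonyl member, 0.99, and the cyano member, 1.00, about the same. Take the pair with the multiple bond in the group one at a time. For methoxycarbonyl, C3-C9 and C2-O5 are about equally far along at the transition state of the methoxycarbonyl member. For cyano, C3-C9 and C2-O5 are about equally far along at the transition state of the cyano member.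

How far along are the new bonds at that point, pair by pair? In the saturated pair, the two forming bonds have made 46% of their change in bond order on average at the transition state of the methyl member, and the two forming bonds have made 46% of their change in bond order on average at the transition state of the ethyl member. In the pair with the multiple bond, the two forming bonds have made 49% of their change in bond order on average at the transition state of the methoxycarbonyl member, and the two forming bonds have made 49% of their change in bond order on average at the transition state of the cyano member. In the heteroatom pair, the two forming bonds have made 48% of their change in bond order on average at the transition state of the methoxy member, and the two forming bonds have made 45% of their change in bond order on average at the transition state of the chloro member. And where on the path does the saddle point stand? The transition state is central in all six members.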